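What actually sits on the reacting atoms? The step as drawn is `C1COC([C:3]#[N+:9][S-:5])O1.C1C[C:2](=[O:6])C1>>C1C[C:2]2(C1)[C:3](C1OCCO1)=[N:9][S:5][O:6]2`. On the left, C3 is triply bonded to N9, N9 carries a formal plus charge, and S5, bonded to N9, carries a formal minus charge. C3 has one further substituent: a saturated five-membered ring whose attached carbon stands between two oxygen atoms. In the second partner, C2 is a carbonyl carbon inside a four-membered ring, double-bonded to O6, with a methylene group on each side. What must change can be read from the right-hand side. C3-C2 is a new bond, and S5-O6 is a new bond. C2-O6 drops to a single bond, and C3-N9 is drawn double there. The atoms C2, C3, N9, S5 and O6 now make a five-membered ring, and C2 is shared with the four-membered ring.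

The step drawn here, read from left to right, is a 1,3-dipolar cycloaddition of a nitrile sulfide to a carbonyl group. This way round is one of two ways in which these two partners could add; calculation alone does not settle which way such partners take in an experiment.

A drawing carries no energy, so what has to be known next? How high does the saddle point of this step stand, and how much does that height depend on the level used to evaluate it? The level is B3LYP-D3(BJ)/def2-SVP in the gas phase, the energies are given in electronic energy and a barrier is counted from the separated molecules, unless something else is named. The saddle point and the minima on both sides were optimised at B3LYP-D3(BJ)/def2-SVP, and each other level in this text is a single point on those geometries.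

What does the geometry's own level return? The calculation finds there a barrier of 14.1 kcal/mol in electronic energy above the separated molecules at B3LYP-D3(BJ)/def2-SVP in the gas phase. A sceptic then asks what the same structures give elsewhere. The series of single points opens with a barrier of 23.0 kcal/mol in electronic energy above the separated molecules at B3LYP/def2-SVP//B3LYP-D3(BJ)/def2-SVP in the gas phase. Next comes a barrier of 19.9 kcal/mol in electronic energy above the separated molecules at M06-2X/6-31G(d)//B3LYP-D3(BJ)/def2-SVP in the gas phase. Changing the basis set alone gives a barrier of 22.0 kcal/mol in electronic energy above the separated molecules at M06-2X/def2-TZVP//B3LYP-D3(BJ)/def2-SVP in the gas phase. The final single point brings a barrier of 16.4 kcal/mol in electronic energy above the separated molecules at PBE0-D3(BJ)/def2-TZVP//B3LYP-D3(BJ)/def2-SVP in the gas phase.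

And the other end of the step? The geometry's own level gives a -16.9 kcal/mol reaction energy in electronic energy between the separate, relaxed molecules of the two sides at B3LYP-D3(BJ)/def2-SVP in the gas phase. The first single point gives a -7.4 kcal/mol reaction energy in electronic energy between the separate, relaxed molecules of the two sides at B3LYP/def2-SVP//B3LYP-D3(BJ)/def2-SVP in the gas phase. Next comes a -22.7 kcal/mol reaction energy in electronic energy between the separate, relaxed molecules of the two sides at M06-2X/6-31G(d)//B3LYP-D3(BJ)/def2-SVP in the gas phase. Changing the basis set alone gives a -22.6 kcal/mol reaction energy in electronic energy between the separate, relaxed molecules of the two sides at M06-2X/def2-TZVP//B3LYP-D3(BJ)/def2-SVP in the gas phase. The final single point brings a -24.4 kcal/mol reaction energy in electronic energy between the separate, relaxed molecules of the two sides at PBE0-D3(BJ)/def2-TZVP//B3LYP-D3(BJ)/def2-SVP in the gas phase.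

How large is each gap in the barrier, and in which direction does it run? The dispersion term has a number of its own: at B3LYP-D3(BJ)/def2-SVP, in electronic energy, the D3(BJ) dispersion term lowers the barrier, counted from the separated molecules, by 8.9 kcal/mol. Taking the single points in the same order, from B3LYP-D3(BJ)/def2-SVP to M06-2X/6-31G(d)//B3LYP-D3(BJ)/def2-SVP the barrier, counted from the separated molecules, rises by 5.8 kcal/mol; both barriers are in electronic energy in the gas phase. Then, with the basis set changed, from B3LYP-D3(BJ)/def2-SVP to M06-2X/def2-TZVP//B3LYP-D3(BJ)/def2-SVP the barrier, counted from the separated molecules, rises by 7.9 kcal/mol; both barriers are in electronic energy in the gas phase. And for the final single point, from B3LYP-D3(BJ)/def2-SVP to PBE0-D3(BJ)/def2-TZVP//B3LYP-D3(BJ)/def2-SVP the barrier, counted from the separated molecules, rises by 2.3 kcal/mol; both barriers are in electronic energy in the gas phase.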